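The groups at the reacting atoms can be read straight from the drawn reaction, `C1CCC([NH2+:7][BH3-:8])C1.[CH2:9]=[O:6]>>C1CCC([NH:7][BH2:8])C1.[CH3:9][OH:6]`. On the left, N7 is bonded to B8, to one ring carbon of a cyclopentyl group and to two hydrogens, of which one is the named H7, and it bears a formal positive charge. B8 bears a formal negative charge and carries three hydrogens, of which one is the named H8; N7 is its one neighbour apart from these. The cyclopentyl group is a saturated ring of five carbon atoms, joined through a single carbon and otherwise unsubstituted. The partner is formaldehyde. C9 carries two hydrogens and a double bond to O6, and O6 carries nothing further. No carbon substituent stands on C9, and no group other than hydrogen stands on B8.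

The step drawn here, read from left to right, is a transfer of two hydrogens from an amine borane to a carbonyl group.

Two bonds break and two form in the step as drawn. B8-H8 and H7-N7 break, while H8-C9 and H7-O6 form. H8 thus passes from B8 to C9, and H7 passes from N7 to O6. Each atom of the amine borane named here gives up one hydrogen, and each atom of the carbonyl group takes one. C9-O6 drops to a single bond, and the product of the carbonyl partner is methanol, in which C9 carries three hydrogens, the former H8 among them, and O6 carries the former H7. On the right, N7 holds the ring carbon, B8 and one hydrogen, and B8 holds N7 and two hydrogens. B8-N7 is drawn as a single bond on both sides, and the formal charges on N7 and B8 are absent from the right side, where both products are neutral. The cyclopentyl group stays on N7 throughout, and none of its bonds is among those that the drawing changes. The four bonds named for forming and breaking are the ones to trace along the path from the saddle point down to both ends.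

How far a bond has come means the share that it has made of its change in Wiberg bond order between the path's two ends; energies are electronic, at B3LYP-D3(BJ)/def2-SVP, in the gas phase, counted from the complex of the two partners. 7.6 kcal/mol up to the saddle point, -20.9 kcal/mol from end to end of the path. At the saddle point H7-O6 measures 1.39 Å (bond order 0.27), H8-C9 measures 1.40 Å (bond order 0.43), H7-N7 measures 1.13 Å (bond order 0.62) and B8-H8 measures 1.37 Å (bond order 0.52). The 235 steps of its class, computed alike, have a median of 38% for how far the four forming and breaking bonds have come at the saddle point, and eight of ten lie between 34% and 40%; here it is 36% on the mean: this step lies inside that span. Cut in two at their median reaction energy, -17.5 kcal/mol, these steps part so: the more downhill half has its saddle points at a median of 36%, the other half at 39%: in this class the bonds have come less far at the saddle points of the more downhill steps; this step is of the more downhill half. Three classes, computed alike and ordered by their median reaction energies, each with that median and, behind it, the median of how far the bonds have come at its saddle points: a retro-Diels-Alder loss of carbon dioxide from the bicyclic adduct of a 2-pyrone and an alkyne, 372 steps: -53.4 kcal/mol, 39%; this step's class, 235 steps: -17.5 kcal/mol, 38%; a 1,5-shift of an acyl group between the two oxygens of an enol ester of a 1,3-dicarbonyl compound, 213 steps: +0.2 kcal/mol, 50%. Within 4 points of the median of this step's class: there lie eight of ten or more of its steps, and so much a next step of the class has to allow for; less far the more downhill that next step is.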